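`O=[C:9]1[CH2:3]/[C:6](=C/OC(F)(F)F)[O:5]1>>O=[C:9]=[O:5].FC(F)(F)OC=[C:6]=[CH2:3]`

`O=[C:9]1[CH2:3]/[C:6](=C/c2ccoc2)[O:5]1>>O=[C:9]=[O:5].C(c1ccoc1)=[C:6]=[CH2:3]`

Each of the two reactions drawn here, read from left to right, is a loss of carbon dioxide from a 4-alkylidene beta-lactone to an allene.

Common to the trifluoromethoxy member and the 3-furyl member is a four-membered lactone ring that carries an exocyclic carbon-carbon double bond. The ring runs from the carbonyl carbon C9 through the methylene carbon C3 to the alkylidene carbon C6, then through the ring oxygen O5 back to C9. In each member the ring comes apart at two bonds: C3-C9 breaks and O5-C6 breaks. No bond forms between atoms that are unbonded in the reactant. Of the two remaining ring bonds, C3-C6 rises to a double bond and C9-O5 rises to a double bond. The one group that is changed stands on the unlabelled exocyclic carbon, the partner of C6 in the double bond: a trifluoromethoxy group, joined through its oxygen, in the trifluoromethoxy member, and a 3-furyl group, joined through a carbon of the furan ring, in the 3-furyl member. This group therefore sits on no reacting atom; its carbon is next to C6. The products are carbon dioxide, built from C9, O5 and the carbonyl oxygen, and an allene with C6 as its central carbon, C3 as its methylene end and the group-bearing carbon as its other end.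

The zero of both barriers is the reactant at its lowest located minimum; which barrier is the lower is said only for gaps over 1.0 kcal/mol; one set of geometries, from the gas phase, serves both media; the barriers are given in electronic energy, all of them at B3LYP-D3(BJ)/def2-SVP.

In the gas phase the barrier is 54.5 kcal/mol for the trifluoromethoxy member and 47.2 kcal/mol for the 3-furyl member, a gap of 7.3 kcal/mol with the 3-furyl member as the lower.

The trifluoromethoxy member comes to a barrier of 54.5 kcal/mol in a conductor-like polarizable continuum model of acetonitrile, the 3-furyl member to one of 45.3 kcal/mol: the two lie 9.2 kcal/mol apart, and the 3-furyl member has the lower barrier.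

The trifluoromethoxy member's barrier moves by 0.0 kcal/mol from the gas phase to the conductor-like model of acetonitrile, the 3-furyl member's by -1.9 kcal/mol: the gap (the 3-furyl member's barrier less the trifluoromethoxy member's) goes from -7.3 kcal/mol to -9.2 kcal/mol and so moves by 1.9 kcal/mol.

For the 48 pairs counted in this class, which 48 reactions make up, a gap moves by 1.3 kcal/mol in the median where a barrier moves by 2.4 kcal/mol (sizes alone), and by 2.5 kcal/mol or less in eight pairs of ten; where the gap is called in the gas phase, in 35 pairs, the order holds in the conductor-like model of acetonitrile in 31, turns in 1 and is too close to call in 3; the count takes in this pair too.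

Where a further pair of the class comes in, take the gap in the gas phase as the estimate of the gap in the conductor-like model of acetonitrile, usually to within 2.5 kcal/mol; a single barrier moves further, though by less than twice as much: 2.4 kcal/mol in the median against 1.3 kcal/mol; the 2.5 kcal/mol comes from the spread of the gaps' moves and says nothing of the error of the continuum model.

With 1.9 kcal/mol, the move of this pair's gap lies within the allowance of 2.5 kcal/mol; the pair's order holds: the 3-furyl member has the lower barrier in the gas phase and in the conductor-like model of acetonitrile.

How often such an estimate holds was counted on some computed cases of the class; for further cases it may hold less often.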